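The five-membered ring of `C[C:6]1=[C:8](F)[N:9](C)[C:4](=[O:3])[C:1]1=O` holds two adjacent carbonyl groups. C4 carries O3 and is bonded to N9, which bears a methyl group, and C1 is the neighbouring carbonyl carbon. The other neighbour of N9 is C8, which carries the fluorine, and C8 is double-bonded to C6, which bears the second methyl group. The step is drawn as `C[C:6]1=[C:8](F)[N:9](C)[C:4](=[O:3])[C:1]1=O>>C[C:6](/[C:8](F)=[N:9]/C)=[C:1]=O.[C-:4]#[O+:3]`. The step drawn here, read from left to right, is a loss of carbon monoxide from a pyrrole-2,3-dione to an imidoylketene. Carbon C4 leaves with O3 as carbon monoxide, so N9-C4 and C4-C1 break in the same step, and C4-O3 rises to a triple bond. In the open chain that remains, N9-C8 rises to a double bond, C6-C8 drops to a single bond, and C1-C6 rises to a double bond. C1 keeps its oxygen, and the chain ends in the ketene unit at C1 and C6.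

How high is the saddle point between these two ends? Which kind of energy does a quoted barrier stand for, and from which point is it counted? Energies are given in electronic energy at ωB97M-V/def2-TZVP//B3LYP-D3(BJ)/def2-SVP in the gas phase, unless something else is named, and a barrier is counted from the reactant at its lowest located minimum. The calculation finds a 38.7 kcal/mol barrier in electronic energy above the reactant at its lowest located minimum at ωB97M-V/def2-TZVP//B3LYP-D3(BJ)/def2-SVP in the gas phase. The first correction to this bare value gives a 35.5 kcal/mol barrier in electronic energy with zero-point energy above the reactant at its lowest located minimum at ωB97M-V/def2-TZVP//B3LYP-D3(BJ)/def2-SVP in the gas phase. Next comes a 36.3 kcal/mol barrier in enthalpy above the reactant at its lowest located minimum at ωB97M-V/def2-TZVP//B3LYP-D3(BJ)/def2-SVP in the gas phase. The free energy brings the count to a 33.8 kcal/mol barrier in free energy (harmonic, 1 atm) above the reactant at its lowest located minimum at ωB97M-V/def2-TZVP//B3LYP-D3(BJ)/def2-SVP in the gas phase. A separate treatment of the low modes gives a 34.5 kcal/mol barrier in free energy (low modes after Grimme, 1 atm) above the reactant at its lowest located minimum at ωB97M-V/def2-TZVP//B3LYP-D3(BJ)/def2-SVP in the gas phase. The standard state of a free energy for a dissolved species is the reference concentration to which every species in the reaction is referred. On that concentration scale the calculation arrives at a 33.8 kcal/mol barrier in free energy (harmonic, 1 M) above the reactant at its lowest located minimum at ωB97M-V/def2-TZVP//B3LYP-D3(BJ)/def2-SVP in the gas phase and, with the low-mode treatment, at a 34.5 kcal/mol barrier in free energy (low modes after Grimme, 1 M) above the reactant at its lowest located minimum at ωB97M-V/def2-TZVP//B3LYP-D3(BJ)/def2-SVP in the gas phase.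

The step starts from one molecule. The minimum at the reactant end of the path is a starting point of its own, and the count from there comes to a 38.7 kcal/mol barrier in electronic energy above the minimum at the reactant end of the path at ωB97M-V/def2-TZVP//B3LYP-D3(BJ)/def2-SVP in the gas phase.

Where does the step lead? The step shows a reaction energy in electronic energy between the minima at the two ends of the path at B3LYP-D3(BJ)/def2-SVP in the gas phase that comes to 30.8 kcal/mol. The path ends with a reaction energy in electronic energy between the minima at the two ends of the path at ωB97M-V/def2-TZVP//B3LYP-D3(BJ)/def2-SVP in the gas phase that comes to 22.5 kcal/mol.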